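`O=c1o[cH:4][cH:8][cH:3][c:7]1Cl.CC(C)(C)[C:5]#[CH:2]>>CC(C)(C)[C:5]1=[CH:2][C@@H:4]2OC(=O)[C@@:7]1(Cl)[CH:3]=[CH:8]2`

`O=c1o[cH:4][cH:8][cH:3][c:7]1C(F)(F)F.CC(C)(C)[C:5]#[CH:2]>>CC(C)(C)[C:5]1=[CH:2][C@H:4]2OC(=O)[C@:7]1(C(F)(F)F)[CH:3]=[CH:8]2`

The two reactions shown share their class: either one, taken from left to right as drawn, is a Diels-Alder reaction of a 2-pyrone with an alkyne.

The single change between the two structures is the group on C7: the chloro member has a chlorine atom there, the trifluoromethyl member a trifluoromethyl group. The left-hand side of each reaction holds two molecules. One is the substituted pyrone, whose ring runs through the carbonyl carbon, the ring oxygen, C4, C8, C3 and C7. The other is the alkyne, with a tert-butyl group on C5 and a hydrogen on C2. The right-hand side of each holds one bicyclic molecule: a ring of six carbons, spanned by a bridge of one oxygen and one carbonyl carbon. For both members, the right-hand side has two bonds that the left-hand side lacks, C7-C5 and C4-C2. No bond is gone outright: every pair of atoms bonded on the left is still bonded on the right. C8-C4 and C7-C3 each drop to a single bond, C3-C8 rises to a double bond, and C5-C2 drops from a triple to a double bond. The changed group sits directly on C7, an atom whose bonds change, on both sides. On the left, C7 is a ring carbon beside the carbonyl carbon. On the right, it is a bridgehead bonded to the group, C5, C3 and the carbonyl carbon. C4, the other carbon that takes a new bond, lies across the ring from the group on both sides.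

For both members the reaction energy is taken between the separate, relaxed molecules of the two sides, right-hand side less left-hand side; the four numbers rest on the structures optimised in the gas phase; two reaction energies within 1.0 kcal/mol of each other are too close to call; otherwise the more negative one is named as the lower; the level B3LYP-D3(BJ)/def2-SVP and electronic energy are common to the four reaction energies.

In the gas phase the chloro member shows a reaction energy of -34.0 kcal/mol, the trifluoromethyl member one of -31.2 kcal/mol; the two differ by 2.8 kcal/mol, with the chloro member the lower.

The chloro member's reaction energy in a conductor-like polarizable continuum model of toluene amounts to -32.8 kcal/mol, the trifluoromethyl member's to -29.5 kcal/mol: a difference of 3.3 kcal/mol, and the chloro member lies lower.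

Subtracting the chloro member's reaction energy from the trifluoromethyl member's gives the energy of a formal exchange: the trifluoromethyl member's reaction forwards, the chloro member's backwards.

The shifts from the gas phase to the conductor-like model of toluene are +1.2 kcal/mol (the chloro member) and +1.7 kcal/mol (the trifluoromethyl member); the difference was +2.8 kcal/mol and becomes +3.3 kcal/mol: a change of 0.5 kcal/mol.

In this class, where 533 pairs of 315 reactions are counted, this change of medium shifts a reaction energy by 1.1 kcal/mol and the difference within a pair by 0.3 kcal/mol, median sizes; in eight pairs out of ten the difference changes by at most 0.5 kcal/mol; a lower member is named in the gas phase in 414 pairs; in the conductor-like model of toluene that member stays lower in 395, gives way in none, and the call is too close in 19; this pair was itself counted.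

In the case of one more pair from this class, the difference in the conductor-like model of toluene can be put equal to the one in the gas phase, a rule that is off by 0.5 kcal/mol or less eight times out of ten; the ranking is kept in 395 of 414 ranked pairs; one reaction energy alone shifts by 1.1 kcal/mol in the median, at least double the 0.3 kcal/mol of a difference; agreement between the two settings is counted; the accuracy of the continuum model is a separate matter.

For this pair the rule is off by 0.5 kcal/mol, a miss within the 0.5 kcal/mol that covers eight pairs in ten; and the chloro member keeps the lower reaction energy from the gas phase to the conductor-like model of toluene.

How often such an estimate holds was counted on some computed cases of the class; for further cases it may hold less often.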